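`c1c[nH][c:6]([C:5]#[N:1])n1`

Two bonds have to change places: C5-C6 breaks and N1-C6 forms. In the reactant `c1c[nH][c:6]([C:5]#[N:1])n1` the cyano group hangs on the ring carbon C6 through its carbon C5, and N1 is the free end. In the product `c1c[nH][c:6]([N+:1]#[C-:5])n1` the same two atoms are still joined to each other, but now N1 is the atom attached to C6, carrying a formal positive charge, and C5 is the free end with a formal negative charge. The imidazole ring itself is drawn the same on both sides.

What does the saddle point look like? C6 has to let go of C5 while it takes hold of N1, and C5 and N1 stay bonded throughout, so at the saddle point the reacting atoms C5, N1 and C6 form a ring of three atoms. The saddle point and the minima on both sides of it were optimised at B3LYP-D3(BJ)/def2-SVP in the gas phase; each further level is a single point on those geometries.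

How high is the climb at the level of the optimisation? A convention comes in at this point: unless something else is named, an energy here is an electronic energy at B3LYP-D3(BJ)/def2-SVP in the gas phase, and a barrier is counted from the minimum at the reactant end of the path. The calculation gives a 59.0 kcal/mol barrier in electronic energy above the minimum at the reactant end of the path at B3LYP-D3(BJ)/def2-SVP in the gas phase.

Where does the isocyanide end of the path lie against the nitrile end? For that the calculation gives a reaction energy of 19.5 kcal/mol in electronic energy between the minima at the two ends of the path at B3LYP-D3(BJ)/def2-SVP in the gas phase.

What remains when the dispersion term is taken away from the functional? The calculation then gives a 59.2 kcal/mol barrier in electronic energy above the minimum at the reactant end of the path at B3LYP/def2-SVP//B3LYP-D3(BJ)/def2-SVP in the gas phase. Put as a difference, at B3LYP-D3(BJ)/def2-SVP, in electronic energy, the D3(BJ) dispersion term moves the barrier, counted from the minimum at the reactant end of the path, by 0.2 kcal/mol, which counts as about the same. The two ends of the path are then separated by a reaction energy of 19.6 kcal/mol in electronic energy between the minima at the two ends of the path at B3LYP/def2-SVP//B3LYP-D3(BJ)/def2-SVP in the gas phase.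

What does another functional with another basis set make of the same three-membered saddle point? The calculation gives a 56.1 kcal/mol barrier in electronic energy above the minimum at the reactant end of the path at M06-2X/def2-TZVP//B3LYP-D3(BJ)/def2-SVP in the gas phase. Against the starting value, going from B3LYP-D3(BJ)/def2-SVP to M06-2X/def2-TZVP//B3LYP-D3(BJ)/def2-SVP, in electronic energy in the gas phase, lowers the barrier, counted from the minimum at the reactant end of the path, by 2.9 kcal/mol. For the two minima it gives a reaction energy of 18.9 kcal/mol in electronic energy between the minima at the two ends of the path at M06-2X/def2-TZVP//B3LYP-D3(BJ)/def2-SVP in the gas phase.

And the third functional, in that same basis set? Here the calculation gives a 55.4 kcal/mol barrier in electronic energy above the minimum at the reactant end of the path at ωB97M-V/def2-TZVP//B3LYP-D3(BJ)/def2-SVP in the gas phase. For the two ends of the path it gives a reaction energy of 19.3 kcal/mol in electronic energy between the minima at the two ends of the path at ωB97M-V/def2-TZVP//B3LYP-D3(BJ)/def2-SVP in the gas phase. As for the barrier against the level of the optimisation, going from B3LYP-D3(BJ)/def2-SVP to ωB97M-V/def2-TZVP//B3LYP-D3(BJ)/def2-SVP, in electronic energy in the gas phase, lowers the barrier, counted from the minimum at the reactant end of the path, by 3.6 kcal/mol.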